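Start with what sits where on the two molecules. The ether is `C[O:6][CH2:8][CH3:2]`: O6 carries a methyl group on one side and an ethyl group on the other, with C8 as the methylene next to the oxygen and C2 as the methyl end of the ethyl group. H2 is one of the hydrogens on C2, so the hydrogen that moves sits one carbon away from the carbon bonded to oxygen. The alkyne is `CC(O)[C:3]#[CH:9]`: C9 is the terminal carbon and carries a hydrogen of its own, while C3 is the inner carbon of the triple bond and bears a carbon with a hydroxyl group and a methyl group on it.

The step as drawn is `C[O:6][CH2:8][CH3:2].CC(O)[C:3]#[CH:9]>>[CH2:2]=[CH2:8].CC(O)[C:3](=[CH2:9])[O:6]C`. Read across the arrow and the atoms sort themselves out. O6 moves from C8 to C3, and H2 moves from C2 to C9. C3-O6 forms, C9-H2 forms, C8-O6 breaks and C2-H2 breaks. C8-C2 rises to a double bond. The two carbons of the ethyl group leave as ethene, `[CH2:2]=[CH2:8]`. C3-C9 drops to a double bond, and the other product is `[CH2:9]=[C:3]([O:6]C)C(C)O`, with the methoxy group on C3 and the extra hydrogen on C9. In the calculation the reacting atoms at the transition state form a ring of six atoms, running C3, O6, C8, C2, H2, C9 and back to C3.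

That leaves the open matters. Where on the path does the transition state lie? How high is it? And do the four bonds to O6 and H2 change together, or one after the other?

For the walk along the path, unless something else is named, an energy here is an electronic energy at B3LYP-D3(BJ)/def2-SVP in the gas phase, and a barrier is counted from the complex of the two partners. Charges are IAO charges and bond orders are Wiberg bond orders in the IAO basis.

Watch O6 and C3 here, and the pair C9 and H2 across the ring. 24% into the stretch of the path in which the bonds change, the electronic energy at B3LYP-D3(BJ)/def2-SVP in the gas phase stands at 54.1 kcal/mol above the complex of the two partners; C9-H2 is 2.07 Å long (bond order 0.05), C3-O6 is 1.78 Å long (0.38), C2-H2 is 1.10 Å long (0.90), C8-O6 is 1.47 Å long (0.89).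

Go on to the top of the climb. The transition state lies at 61% of the stretch of the path in which the bonds change, and judged by how far the bond changes have come, the transition state is central. In the calculation the climb to this saddle point is a barrier in electronic energy above the complex of the two partners at B3LYP-D3(BJ)/def2-SVP in the gas phase that comes to 70.7 kcal/mol. Beside it, a second calculation has a barrier in electronic energy above the complex of the two partners at ωB97M-V/def2-TZVP//B3LYP-D3(BJ)/def2-SVP in the gas phase that comes to 73.5 kcal/mol.

Now the order of events among the four bonds. The one to take up is the new link between the oxygen and the alkyne: C3-O6 reaches half of its change at 36% of the stretch of the path in which the bonds change. Then come the other three. C8-O6 reaches half of its change at 64% of that stretch, C2-H2 reaches half of its change at 65% of that stretch, and C9-H2 reaches half of its change at 66% of that stretch. Set against the new carbon-oxygen bond, along the path C9-H2 lags behind C3-O6, along the path C3-O6 changes before C2-H2, and along the path C8-O6 lags behind C3-O6. Among those three, along the path C8-O6 and C2-H2 change together, and along the path C2-H2 and C9-H2 change together. For the path as a whole, the path runs in one stage.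

Past the saddle point, the place to look is H2 on its way from C2 to C9, and the link from C8 to O6. 75% into the stretch of the path in which the bonds change, the electronic energy at B3LYP-D3(BJ)/def2-SVP in the gas phase stands at 53.8 kcal/mol above the complex of the two partners; C9-H2 is 1.22 Å long (bond order 0.75), C3-O6 is 1.45 Å long (0.91), C2-H2 is 1.66 Å long (0.17), C8-O6 is 1.86 Å long (0.29). The point at 75% of that stretch is not the path's end: its energy stands 69.5 kcal/mol above the minimum at the product end of the path. The calculation gives the step a reaction energy of -15.7 kcal/mol in electronic energy between the minima at the two ends of the path at B3LYP-D3(BJ)/def2-SVP in the gas phase.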